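Two bonds have to break in `C[C@H]1[C@H](C)[C@@H:1]2[N:3]=[N:8][C@H:4]1[CH:6]=[N:7]2>>C[C@H]1[C@H](C)[CH:1]=[N:7][CH:6]=[CH:4]1.[N:8]#[N:3]`: C4-N8 and N3-C1. I read the cage. C1 and C4 are the bridgeheads, and three bridges of two atoms join them: N3 and N8, N7 and C6, and the two carbons with the methyl groups. With C4-N8 and N3-C1 gone, N3 and N8 leave as dinitrogen. A six-membered ring remains, and it holds C1, N7, C6 and C4. C4-C6 rises to a double bond. C1-N7 rises to a double bond. N7-C6 drops to a single bond. N8-N3 is drawn double on the left and triple on the right. The step drawn here, read from left to right, is a retro-Diels-Alder loss of dinitrogen from the bridged adduct of an azine and an alkene or allene.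

Now the open questions. How high is the barrier? What is the energy of the whole step? How far do both numbers differ from level to level? The saddle point and the minima on both sides were optimised at B3LYP-D3(BJ)/def2-SVP. Every other level here is a single point on those structures.

I start with the level of the structures. The level is B3LYP-D3(BJ)/def2-SVP in the gas phase, the energies are given in electronic energy and a barrier is counted from the reactant at its lowest located minimum, unless something else is named. The calculation finds a barrier that comes to 7.8 kcal/mol in electronic energy above the reactant at its lowest located minimum at B3LYP-D3(BJ)/def2-SVP in the gas phase. For the whole step I have a reaction energy of -29.4 kcal/mol in electronic energy between the separate, relaxed molecules of the two sides at B3LYP-D3(BJ)/def2-SVP in the gas phase.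

The same functional with the other basis set comes next, B3LYP-D3(BJ)/def2-TZVP. What stands there? I get a barrier that comes to 6.5 kcal/mol in electronic energy above the reactant at its lowest located minimum at B3LYP-D3(BJ)/def2-TZVP//B3LYP-D3(BJ)/def2-SVP in the gas phase. The whole step carries a reaction energy of -35.1 kcal/mol in electronic energy between the separate, relaxed molecules of the two sides at B3LYP-D3(BJ)/def2-TZVP//B3LYP-D3(BJ)/def2-SVP in the gas phase. With B3LYP-D3(BJ)/def2-SVP as the reference, B3LYP-D3(BJ)/def2-TZVP//B3LYP-D3(BJ)/def2-SVP gives a barrier, counted from the reactant at its lowest located minimum, that is 1.3 kcal/mol lower, in electronic energy in the gas phase.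

I move to another functional, M06-2X/6-311+G(d,p). Here I write down a barrier that comes to 10.0 kcal/mol in electronic energy above the reactant at its lowest located minimum at M06-2X/6-311+G(d,p)//B3LYP-D3(BJ)/def2-SVP in the gas phase. Beside it goes a reaction energy of -33.0 kcal/mol in electronic energy between the separate, relaxed molecules of the two sides at M06-2X/6-311+G(d,p)//B3LYP-D3(BJ)/def2-SVP in the gas phase. With B3LYP-D3(BJ)/def2-SVP as the reference, M06-2X/6-311+G(d,p)//B3LYP-D3(BJ)/def2-SVP gives a barrier, counted from the reactant at its lowest located minimum, that is 2.2 kcal/mol higher, in electronic energy in the gas phase.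

Then PBE0-D3(BJ)/def2-SVP. What does the saddle point give now? On those geometries I find a barrier that comes to 11.5 kcal/mol in electronic energy above the reactant at its lowest located minimum at PBE0-D3(BJ)/def2-SVP//B3LYP-D3(BJ)/def2-SVP in the gas phase. For the two sides I note a reaction energy of -21.1 kcal/mol in electronic energy between the separate, relaxed molecules of the two sides at PBE0-D3(BJ)/def2-SVP//B3LYP-D3(BJ)/def2-SVP in the gas phase. With B3LYP-D3(BJ)/def2-SVP as the reference, PBE0-D3(BJ)/def2-SVP//B3LYP-D3(BJ)/def2-SVP gives a barrier, counted from the reactant at its lowest located minimum, that is 3.7 kcal/mol higher, in electronic energy in the gas phase.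

I keep that functional and take the other basis set, PBE0-D3(BJ)/def2-TZVP. The calculation now has a barrier that comes to 10.6 kcal/mol in electronic energy above the reactant at its lowest located minimum at PBE0-D3(BJ)/def2-TZVP//B3LYP-D3(BJ)/def2-SVP in the gas phase. The whole step stands at a reaction energy of -24.9 kcal/mol in electronic energy between the separate, relaxed molecules of the two sides at PBE0-D3(BJ)/def2-TZVP//B3LYP-D3(BJ)/def2-SVP in the gas phase. With B3LYP-D3(BJ)/def2-SVP as the reference, PBE0-D3(BJ)/def2-TZVP//B3LYP-D3(BJ)/def2-SVP gives a barrier, counted from the reactant at its lowest located minimum, that is 2.8 kcal/mol higher, in electronic energy in the gas phase.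

One level remains, ωB97X-D/def2-TZVP. On the same structures I get a barrier that comes to 11.5 kcal/mol in electronic energy above the reactant at its lowest located minimum at ωB97X-D/def2-TZVP//B3LYP-D3(BJ)/def2-SVP in the gas phase. With it comes a reaction energy of -32.9 kcal/mol in electronic energy between the separate, relaxed molecules of the two sides at ωB97X-D/def2-TZVP//B3LYP-D3(BJ)/def2-SVP in the gas phase. With B3LYP-D3(BJ)/def2-SVP as the reference, ωB97X-D/def2-TZVP//B3LYP-D3(BJ)/def2-SVP gives a barrier, counted from the reactant at its lowest located minimum, that is 3.7 kcal/mol higher, in electronic energy in the gas phase.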